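How high is the climb that takes these two molecules to a single five-membered ring? We write the step on the board: `O=C[C:8](C=O)=[S+:4][O-:5].FC(F)(F)[C:9]#[CH:7]>>O=C[C:8]1(C=O)[S:4][O:5][CH:7]=[C:9]1C(F)(F)F`. As drawn, from left to right, this step is a 1,3-dipolar cycloaddition of a sulfine (a thiocarbonyl oxide) to an alkyne. Partner A is `O=C[C:8](C=O)=[S+:4][O-:5]`, which bears S4, O5 and C8, and partner B is `[CH:7]#[C:9]C(F)(F)F`, which bears C7 and C9.

Let us read the drawing slowly. Two bonds form, C8-C9 and O5-C7, and the ring of the product runs through C8, S4, O5, C7 and C9 and back to C8. C8-S4 drops to a single bond and C9-C7 drops to a double bond, and the formal charges on S4 and O5 are gone from the product. Sulfur keeps both of its neighbours. Now the substituents: C8 carries two aldehyde groups, C9 carries the trifluoromethyl group, and C7 carries a hydrogen.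

So we have questions for the saddle point. How long are the new bonds there? The optimised structure has C8-C9 at 2.35 Å and O5-C7 at 1.98 Å at the transition state. The path ends with C8-C9 measuring 1.52 Å at the product end of the path and O5-C7 measuring 1.33 Å.

How far has each new bond come? Bond orders are Wiberg bond orders in the IAO basis, at B3LYP-D3(BJ)/def2-SVP. C8-C9 has covered 26% of the way to its product bond order at the transition state, and O5-C7 has covered 33% of the way to its product bond order. And the old bonds of the two partners? The saddle point carries C8-S4 with a bond order of 1.29, C9-C7 with a bond order of 2.43 and S4-O5 with a bond order of 1.17. Where does this put it between the two ends? On average the two forming bonds stand at 30% of their change in bond order. The saddle point is early, and along the path the bonds change in one stage.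

Now we can turn to the energies. The setting, unless another is named: electronic energy with zero-point energy, ωB97M-V/def2-TZVP//B3LYP-D3(BJ)/def2-SVP, the gas phase, with a barrier measured from the complex of the two partners. For the climb, the calculation gives a barrier of 24.9 kcal/mol at ωB97M-V/def2-TZVP//B3LYP-D3(BJ)/def2-SVP in the gas phase, in electronic energy with zero-point energy, above the complex of the two partners.

What does it cost to bend each partner into shape? The electronic distortion energy of partner A at B3LYP-D3(BJ)/def2-SVP in the gas phase, 11.0 kcal/mol, and that of partner B, 11.3 kcal/mol, are about the same. And how does the contact between the bent partners enter the balance? The 11.0 kcal/mol of electronic energy to distort partner A, the 11.3 kcal/mol of electronic energy to distort partner B and the electronic interaction energy of -12.5 kcal/mol between them add up to the barrier of 9.8 kcal/mol in electronic energy above the separated molecules at B3LYP-D3(BJ)/def2-SVP in the gas phase.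

Which pair of frontier orbitals lies closer in energy, and so which partner may give electrons? The gap from the HOMO of partner B to the LUMO of partner A at B3LYP-D3(BJ)/def2-SVP, 4.5 eV, is smaller than the gap from the HOMO of partner A to the LUMO of partner B at B3LYP-D3(BJ)/def2-SVP, 7.3 eV.

Where does the step end? In the calculation, the ring closes with a reaction energy of -47.8 kcal/mol at ωB97M-V/def2-TZVP//B3LYP-D3(BJ)/def2-SVP in the gas phase, in electronic energy with zero-point energy, between the minima at the two ends of the path.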